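The reactant `C#[C:4][C:8](=O)[N:7]=[C:1]=N` carries three groups that matter for this step. An ethynyl group is attached through C4 to the carbonyl carbon C8. That carbon is joined through the nitrogen N7 to C1, the middle carbon of a cumulated unit that ends in a further nitrogen. In the product `[H]/N=[C:1](/[C:4]#C)[N:7]=[C:8]=O` the ethynyl group sits on C1, which is now drawn as an imine carbon bearing an N-H group, and C8 has become the carbon of an isocyanate group. As drawn, C1-C4 forms and C8-C4 breaks. C8-N7 rises to a double bond, and N7-C1 drops to a single bond. The reacting atoms C1, C4, C8 and N7 form a ring of four atoms at the transition state.

From the structures alone, the forecaster pictured the ethynyl carbon bridging both termini of the short chain while it migrates. The forecaster reasoned that C1 would welcome an incoming carbon, and it reasoned that this attack should push the acyl end out. The making of the new bond was therefore expected to run ahead of the cleavage. The forecaster argued that the isocyanate being set free should ease the loss of the old bond, and it thought that an ethynyl carbon should migrate readily. A single passage without an intermediate was expected, with a saddle point that should stand midway between the two ends. The forecaster judged that these helps should offset the cost of the four-membered arrangement.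

Two conventions come before the numbers. Throughout, by bond order is meant the Wiberg bond order in the IAO basis. For the energies, barriers are counted from the minimum at the reactant end of the path; unless something else is named they are given in electronic energy, in the gas phase, at B3LYP-D3(BJ)/def2-SVP.

The path can now be followed from the reactant end, and the thing to look at is where C4 stands between its two partners. On the way up, at 24% of the stretch of the path in which the bonds change the electronic energy at B3LYP-D3(BJ)/def2-SVP in the gas phase is 42.1 kcal/mol above the minimum at the reactant end of the path, with C1-C4 at 1.98 Å (bond order 0.23), C8-C4 at 1.57 Å (0.87). Where does the top of the path lie? The calculation locates it directly: the transition state lies at 45% of the stretch of the path in which the bonds change. On this matter of position, the blind forecast that the transition state would be central holds: judged by how far the bond changes have come, the transition state is central.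

How high is that top? The path's own profile shows a 51.0 kcal/mol barrier in electronic energy above the minimum at the reactant end of the path at B3LYP-D3(BJ)/def2-SVP in the gas phase. A single-point energy on the same geometries yields a 51.8 kcal/mol barrier in electronic energy above the minimum at the reactant end of the path at ωB97M-V/def2-TZVP//B3LYP-D3(BJ)/def2-SVP in the gas phase. The blind forecast of 32.0 kcal/mol for the barrier in electronic energy above the minimum at the reactant end of the path at B3LYP-D3(BJ)/def2-SVP in the gas phase came out 19.0 kcal/mol too low.

The next question is how the making and the breaking are placed relative to each other. For the new bond, C1-C4 reaches half of its change at 45% of the stretch of the path in which the bonds change. For the old one, C8-C4 reaches half of its change at 54% of that stretch. Concerning the sequence, the blind forecast that C1-C4 would change before C8-C4 along the path has the numbers leaning in its favour: they put C1-C4 ahead, though not by enough on every measure for a firm call.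

What remains is the number of stages in the profile. The forecast that the path would run in one stage holds: the path has a single stage.

Beyond the top the quantities to watch are again the two distances from C4, now close to the product end. There, at 97% of the stretch of the path in which the bonds change the electronic energy at B3LYP-D3(BJ)/def2-SVP in the gas phase is 12.6 kcal/mol above the minimum at the reactant end of the path, with C1-C4 at 1.48 Å (bond order 1.01), C8-C4 at 2.14 Å (0.09).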